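`CC(=O)[N-:2]/[N+:5](C)=[N:8]/C.COC(=O)[CH:6]=[CH2:9]`

The bonds to be made are N8-C9 and N2-C6, and the drawing that carries them is `CC(=O)[N-:2]/[N+:5](C)=[N:8]/C.COC(=O)[CH:6]=[CH2:9]>>COC(=O)[C@H:6]1[N:2](C(C)=O)[N:5](C)[N:8](C)[CH2:9]1`. The step drawn here, read from left to right, is a 1,3-dipolar cycloaddition of an azimine to an alkene. Two molecules stand on the left. The azimine `C/[N:8]=[N+:5](\C)[N-:2]C(C)=O` is an open chain of three nitrogen atoms with formal charges: negative on N2, a terminal atom, and positive on the central atom N5. N5 is drawn with a double bond to N8, the other terminal atom. An acetyl group sits on N2, and N5 and N8 each carry a methyl group. The alkene is methyl acrylate, `[CH2:9]=[CH:6]C(=O)OC`, with its double bond between C6 and C9. C6 carries one hydrogen and the methoxycarbonyl group, and C9 is a methylene end. One molecule stands on the right, `COC(=O)[C@@H:6]1[CH2:9][N:8](C)[N:5](C)[N:2]1C(C)=O`, a five-membered ring of three adjacent nitrogen atoms and two adjacent carbon atoms. The new bond N8-C9 joins the methyl-bearing end of the azimine to the methylene end of the alkene. The new bond N2-C6 joins the acetyl-bearing nitrogen to the carbon that holds the methoxycarbonyl group. N8-N5 drops to a single bond, and C9-C6 drops to a single bond. The ring as drawn has no formal charge on N2 or N5, and C6 is a stereocentre. The class is one in which two molecules become one; the geometries, the harmonic frequencies and the energies all come from one level, B3LYP-D3(BJ)/def2-SVP in the gas phase; both reaction energies are taken between the separate, relaxed molecules of the two sides, the reactant side's energy being taken off the product side's. In electronic energy the reaction energy is -48.4 kcal/mol, with zero-point energy -43.8 kcal/mol: this step's correction comes to +4.6 kcal/mol. The correction is a change in zero-point energy, the energy that every vibration keeps even at absolute zero: where two molecules join, part of their translation and rotation turns into new vibrations, which add to the product side's zero-point energy. Whatever the class, over 22,029 computed steps in which two molecules become one, the largest with 28 non-hydrogen atoms, +4.5 kcal/mol is the median correction, and from +3.4 kcal/mol to +5.6 kcal/mol lie four in five; without a class to go by, the estimate is the electronic reaction energy plus 4.5 kcal/mol, give or take 1.1 kcal/mol. That margin comes from the classes counted, most of them cycloadditions, and holds less often outside them. Among 232 counted steps of this class the median correction is +4.6 kcal/mol; +4.2 kcal/mol to +5.1 kcal/mol holds four in five; this step's own correction lies inside that range. For a further step of the class: add 4.6 kcal/mol to its electronic reaction energy to obtain the one with zero-point energy; margin 0.5 kcal/mol, as far as that range reaches from the median; it is the correction's spread that the margin measures: how accurate the reaction energy is at this level is another matter. On this step, by the count of molecules alone, -48.4 kcal/mol plus 4.5 kcal/mol gives -43.9 kcal/mol, 0.1 kcal/mol from the computed -43.8 kcal/mol: inside the count's margin of 1.1 kcal/mol. The class's rule on this step: -48.4 kcal/mol plus 4.6 kcal/mol gives -43.8 kcal/mol, which is the computed value to the tenth; on this step the class's rule is the closer of the two.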